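How far apart do the two computed barriers of this step lie, and what do I allow on a next step of its class?

Start from the drawing: in `C[C:9](=O)[CH2:6][C@:1]1(O)N[O:4]1>>C[C:9](=O)[O:4]N[C:1](O)=[CH2:6]`, C1 bears a hydroxyl group, C6 is a methylene carbon between C1 and C9, and C9 is the carbonyl carbon of an acetyl group. A carbon-oxygen bond forms, a carbon-carbon bond breaks, a carbon-oxygen bond breaks and a carbon-carbon single bond becomes a double bond: this pattern the step shares with the other members of its class, steps that start from one molecule, all from two public data sets, all recomputed alike. The class takes in which changing bonds share an atom and leaves out all else in a structure; in size the members go up to 10 non-hydrogen atoms.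

The reactant is a single molecule with a three-membered ring of C1, O4 and a nitrogen that carries one hydrogen. The side chain on C1 runs through C6 to C9, a ketone carbonyl with a methyl group. C1 has four different neighbours, namely O4, the ring nitrogen, the hydroxyl oxygen and C6, and it is drawn with a defined configuration. The bond C1-O4 breaks, and the three-membered ring opens. The bond C6-C9 breaks, which takes the acetyl group off C6. The new bond C9-O4 forms, and C1-C6 rises to a double bond. At the saddle point C1, C6, C9 and O4 form a ring of four atoms. The product is an open chain: O4 now carries the acetyl group, and C1 bears the hydroxyl group, the nitrogen and a double bond to a methylene end at C6.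

Electronic energies in the gas phase, barriers from the minimum at the reactant end of the path; both levels on geometries from B3LYP-D3(BJ)/def2-SVP. This step's barrier reads 45.0 kcal/mol at B3LYP/def2-SVP and 43.9 kcal/mol at B3LYP-D3(BJ)/def2-SVP, a move by -1.1 kcal/mol. Over 343 steps of the class, computed alike, that change has a median of -0.1 kcal/mol; its middle eight tenths run from -0.8 kcal/mol to +0.4 kcal/mol: this step lies under the lower end of that span. In the median the class hardly moves, by -0.1 kcal/mol: what matters is the allowance; for a next step of this class computed alike, add the class's median to its barrier at B3LYP/def2-SVP and allow 0.7 kcal/mol either way for the barrier at B3LYP-D3(BJ)/def2-SVP: in the class itself that held for eight of ten or more of the steps. With nothing added this step's barrier at B3LYP/def2-SVP lies 1.1 kcal/mol from the one at B3LYP-D3(BJ)/def2-SVP; the class's median brings it to 44.9 kcal/mol, which is 1.0 kcal/mol off: outside the allowance. The 343 steps counted include this step.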